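`C[N+:8]([CH-:4][C:7](CC#N)=[CH2:3])=[CH2:5]>>C[N:8]1[CH:4]=[C:7](CC#N)[CH2:3][CH2:5]1`

`CC(C)(C)O[C:7](=[CH2:3])[CH-:4][N+:8](C)=[CH2:5]>>CC(C)(C)O[C:7]1=[CH:4][N:8](C)[CH2:5][CH2:3]1`

Read from left to right, both reactions drawn here are of one class: each is a 1,5-electrocyclisation of a C-vinyl azomethine ylide.

The single change between the two structures is the group on C7: a cyanomethyl group in the cyanomethyl member, joined through its methylene carbon, and a tert-butoxy group in the tert-butoxy member, joined through its oxygen. The rest of the two reactants is the same. N8 carries a methyl group, a formal positive charge and a double bond to the methylene carbon C5; it is also bonded to C4, which bears the formal negative charge. C4 is bonded to C7, and C7 is double-bonded to the methylene carbon C3. The chain C5, N8, C4, C7, C3 thus holds the five reacting atoms, and its ends are C5 and C3. In both members the new bond C5-C3 forms and closes the ring. As drawn, no bond breaks: N8-C5 drops to a single bond, C7-C3 drops to a single bond, and C4-C7 rises to a double bond. The varied group sits on neither end of the new bond: C7 is next to C3, and it is itself an atom of both C7-C3 and C4-C7. Each product is a neutral five-membered ring of N8, C4, C7, C3 and C5, with the methyl group on N8 and the varied group on C7.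

All barriers here are electronic energies from one level, B3LYP-D3(BJ)/def2-SVP; both media use one set of geometries, optimised in the gas phase; the zero of both barriers is the reactant at its lowest located minimum; at 1.0 kcal/mol or less a gap counts as too close to call.

The cyanomethyl member's barrier stands at 11.5 kcal/mol and the tert-butoxy member's at 10.1 kcal/mol in the gas phase; the gap is 1.4 kcal/mol, and the lower barrier is the tert-butoxy member's.

In a conductor-like polarizable continuum model of toluene the calculation gives 11.5 kcal/mol for the cyanomethyl member and 10.4 kcal/mol for the tert-butoxy member; the tert-butoxy member's is the lower by 1.1 kcal/mol.

Set against the gas phase, the conductor-like model of toluene moves the cyanomethyl member's barrier by 0.0 kcal/mol and the tert-butoxy member's by +0.3 kcal/mol; the gap, the tert-butoxy member's barrier less the cyanomethyl member's, goes from -1.4 kcal/mol to -1.1 kcal/mol: a move of 0.3 kcal/mol.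

Taking the counted pairs of the class together, 141 pairs of 99 reactions, by size, the median move is 0.2 kcal/mol for a barrier and 0.2 kcal/mol for a gap, and eight gaps of ten move by 0.5 kcal/mol or less; where the gap is called in the gas phase, in 72 pairs, the order holds in the conductor-like model of toluene in 62, turns in none and is too close to call in 10; the count takes in this pair too.

Where a further pair of the class comes in, the estimate of the gap in the conductor-like model of toluene is the gap in the gas phase, to within 0.5 kcal/mol in eight cases of ten; a barrier's own median move, 0.2 kcal/mol, does not exceed a gap's 0.2 kcal/mol; what is counted is what the change of medium does to a pair's gap, not the error of the continuum model.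

The gap of this pair moves by 0.3 kcal/mol, which lies within the 0.5 kcal/mol that covers eight cases of ten; the tert-butoxy member has the lower barrier in the gas phase and in the conductor-like model of toluene alike: the order holds.

How often such an estimate holds was counted on some computed cases of the class; for further cases it may hold less often.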